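A methyl group and a doubly bonded oxygen sit on the selenium of the left-hand structure, and a nitro-substituted aryl group sits on the alkene carbon next to its allylic methylene: `C[Se@@:1]([CH2:3][C:6](c1cccc([N+](=O)[O-])c1)=[CH2:7])=[O:4]>>C[Se:1][O:4][CH2:7][C:6](c1cccc([N+](=O)[O-])c1)=[CH2:3]`. As drawn, from left to right, this step is a [2,3]-sigmatropic rearrangement of an allylic sulfoxide or selenoxide (the Mislow-Evans type).

On the left stands an allylic selenoxide. Se1 bears the methyl group, O4 through a double bond as drawn, and the methylene carbon C3, and the drawing gives Se1 a defined configuration. C3 is joined to C6, and C6 is joined by a double bond to the terminal methylene carbon C7. C6 also carries the aryl group, a phenyl ring with the nitro group meta to the point of attachment. On the right stands an allylic selenenate ester, in which selenium has two partners, the methyl group and O4, and carries no stereo mark. O4 is joined to C7, C7 to C6, and C6 by a double bond to C3, which is the terminal methylene carbon on this side. The new bond on the product side is C7-O4, between the oxygen and the methylene carbon of the alkene in the reactant. The bond that is gone is C3-Se1, between selenium and the allylic carbon. Se1-O4 drops to a single bond. C7-C6 drops to a single bond, and C6-C3 rises to a double bond. At the transition state the reacting atoms form a ring of five atoms: Se1, C3, C6, C7 and O4.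

The energies are electronic, in the gas phase; both levels are run on one set of geometries, from B3LYP-D3(BJ)/def2-SVP; by reaction energy is meant the difference between the reactant and the product, each at its lowest located minimum. For this step the calculation gives a reaction energy of -18.7 kcal/mol at B3LYP-D3(BJ)/def2-SVP and of -14.5 kcal/mol at ωB97M-V/def2-TZVP: a shift of +4.2 kcal/mol. Within the class, over 139 counted steps, the same change of level shifts the reaction energy by +8.8 kcal/mol in the median, by +2.1 kcal/mol to +10.7 kcal/mol in eight of ten; this step is among those counted and lies inside that span. On a further step of the class, the estimate of the reaction energy at ωB97M-V/def2-TZVP is the value at B3LYP-D3(BJ)/def2-SVP plus 8.8 kcal/mol, with a margin of 6.7 kcal/mol, that span's farthest reach from its median; the margin tells how well the one level can stand in for the other in this class, not how accurate either is. Worked on this step, -18.7 kcal/mol plus 8.8 kcal/mol makes -9.9 kcal/mol; the value computed at ωB97M-V/def2-TZVP is -14.5 kcal/mol; the difference, 4.6 kcal/mol, is inside the margin.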